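`C[C:5](=[CH:3][CH-:1][N+:10](CC#N)=[CH2:6])[CH3:8]>>C[C:5](/[CH:3]=[CH:1]\[N:10](CC#N)[CH3:6])=[CH2:8]`

`C[C:5](=[CH:3][CH-:1][N+:10](c1ccc([N+](=O)[O-])cc1)=[CH2:6])[CH3:8]>>C[C:5](/[CH:3]=[CH:1]\[N:10](c1ccc([N+](=O)[O-])cc1)[CH3:6])=[CH2:8]`

The two reactions shown share their class: either one, taken from left to right as drawn, is a [1,6] shift of hydrogen from a methyl group, cis to the dipole on the far carbon of the vinyl group, to the methylene end of a vinyl azomethine ylide, giving an N-methyl-1-aminodiene.

The cyanomethyl member and the 4-nitrophenyl member share one chain of six heavy atoms, C6, N10, C1, C3, C5 and C8, and an unlabelled methyl group on C5. On the left-hand side of each reaction, N10 bears a formal positive charge and a double bond to C6, C1 bears a formal negative charge, C3 and C5 are doubly bonded, and C8 is a methyl carbon holding H8. On the right-hand side, N10 and C1 carry no formal charge, C6 is a methyl carbon, and C8 is a terminal methylene carbon. The right-hand side has a new bond, H8-C6, and H8-C8 is lost. N10-C6 drops to a single bond, and so does C5-C3, while C3-C1 rises to a double bond, and so does C8-C5. The one group that is changed is the substituent on N10. In the cyanomethyl member it is a methylene carbon bearing a cyano group; in the 4-nitrophenyl member it is a phenyl ring joined through one ring carbon, with a nitro group on the ring carbon opposite. On both sides of each reaction, this group sits on N10, an atom whose bond to C6 changes. C6, the atom holding H8 on the right-hand side, is a neighbour of N10. C8, the atom holding H8 on the left-hand side, stands four bonds from N10.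

Reaction energies are ranked with their signs, the more negative being the lower, and not ranked at 1.0 kcal/mol or less apart; one definition serves both members: right-hand side less left-hand side, taken between the reactant and the product, each at its lowest located minimum; gas phase and electronic energy are common to the four reaction energies; reactants and products keep the structures optimised at B3LYP-D3(BJ)/def2-SVP, at whichever level their energy is computed.

The cyanomethyl member's reaction energy at M06-2X/def2-TZVP amounts to -25.9 kcal/mol, the 4-nitrophenyl member's to -32.1 kcal/mol: a difference of 6.2 kcal/mol, and the 4-nitrophenyl member lies lower.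

At ωB97M-V/def2-TZVP the cyanomethyl member shows a reaction energy of -27.8 kcal/mol, the 4-nitrophenyl member one of -33.2 kcal/mol; the difference comes to 5.4 kcal/mol, and the lower value belongs to the 4-nitrophenyl member.

Subtracting the cyanomethyl member's reaction energy from the 4-nitrophenyl member's gives the energy of a formal exchange: the 4-nitrophenyl member's reaction forwards, the cyanomethyl member's backwards.

Putting ωB97M-V/def2-TZVP in place of M06-2X/def2-TZVP shifts the cyanomethyl member's reaction energy by -1.9 kcal/mol and the 4-nitrophenyl member's by -1.1 kcal/mol; that takes the difference from -6.2 kcal/mol to -5.4 kcal/mol: a change of 0.8 kcal/mol.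

For this class the count runs over 58 pairs, which draw on 63 reactions: one reaction energy shifts by 1.4 kcal/mol and a pair's difference by 0.5 kcal/mol (median sizes); in eight pairs out of ten the difference changes by 1.1 kcal/mol at most; of 51 pairs with a lower member at M06-2X/def2-TZVP, that member is still the lower at ωB97M-V/def2-TZVP in 49, the other one in none, and the call is too close in 2; this pair is one of the pairs counted for the class.

In the case of one more pair from this class, take the difference as it stands at M06-2X/def2-TZVP and use that value at ωB97M-V/def2-TZVP: eight pairs out of ten stay within 1.1 kcal/mol; the lower member stays the lower in 49 of 51 pairs that can be ranked; single reaction energies are shifted at least twice as much, 1.4 kcal/mol against 0.5 kcal/mol in the median; the accuracy of either level is not what these counts test.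

For this pair the rule is off by 0.8 kcal/mol, a miss within the 1.1 kcal/mol that covers eight pairs in ten; and the 4-nitrophenyl member keeps the lower reaction energy from M06-2X/def2-TZVP to ωB97M-V/def2-TZVP.

How often such an estimate holds was counted on some computed cases of the class; for further cases it may hold less often.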